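On seeing the ketene `CC(=C=O)C(C)C` beside the cyclopropanone `CC1C(=O)C1(C)C`, the forecaster thought of a hydrogen shift joined to a ring closure. The labelled reaction is `C[C:2](=[C:9]=O)[CH:7](C)C>>C[CH:2]1[C:9](=O)[C:7]1(C)C`. As drawn, H7 stands on C7, the carbon that also carries two methyl groups. C2 carries one methyl group and is doubly bonded to C9, the carbonyl carbon of the cumulated unit. In the product the former H7 stands on C2, and C2, C9 and C7 make up a ring of three carbon atoms with the carbonyl oxygen still on C9. The bond C7-H7 breaks, C2-H7 forms and C7-C9 forms, while C2-C9 drops to a single bond.

The forecaster pictured the moving hydrogen as a bridge between C7 and C2 in a tight arrangement. It reasoned that the cumulated double bonds of the starting material are a comfortable arrangement, whereas a carbonyl group forced into a small ring should be costly. The forecaster concluded that the step should run against the energy of reaction, and that the transition state should therefore be late. To the forecaster this meant a new bond to hydrogen that would already be fairly short and an old one that would be well stretched. The forecaster argued that the methyl groups on C7 would support a partly cationic centre there, and that the methyl group on C2 would help the carbon that takes up the hydrogen. It thought that the paired methyl groups on C7 should also ease the closure. The forecaster judged that this help would not be enough, and it expected a high barrier for a hydrogen shift joined to the making of a small ring.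

The geometry of the saddle point comes next. The reacting atoms C2, C9, C7 and H7 form a ring of four atoms there. The hydrogen starts from C7-H7 at 1.11 Å at the reactant end of the path. For the bond being made to hydrogen, the optimised structure has C2-H7 at 1.38 Å at the transition state. The forecast of 1.32 Å for C2-H7 is 0.06 Å shorter than the calculated value and counts as a hit. The bond being given up by C7 is found as C7-H7 at 1.25 Å. On this second distance, the forecast of 1.48 Å for C7-H7 is 0.23 Å longer than the calculated value. The carbon-carbon contact that closes the ring appears as C7-C9 at 1.53 Å, to be set beside C7-C9 at 1.48 Å at the product end of the path.

How far has each bond come at this point? A convention is needed: by bond order is meant the Wiberg bond order in the IAO basis, by charge the IAO charge, at B3LYP-D3(BJ)/def2-SVP. In the calculation, C7-C9 has covered 93% of the way to its product bond order at the transition state. For the two bonds to hydrogen, C2-H7 has covered 41% of the way to its product bond order, and C7-H7 has covered 43% of the way to its product bond order. The bond orders themselves say that the bond order of C2-H7 at the transition state, 0.38, is smaller than that of C7-C9, 0.87. The bond between the ketene carbons is present as C2-C9 with a bond order of 1.25 at the transition state. As for the sequence, along the path C7-C9 changes before C2-H7, and along the path C7-H7 lags behind C7-C9. The path runs in one stage. Over the whole set, the three forming and breaking bonds have made 59% of their change in bond order on average at the transition state. Regarding the place of the saddle point between the two ends, the blind forecast that the transition state would be late does not hold: this is a central transition state.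

The migrating hydrogen can also be followed by its charge. The analysis assigns H7 with a charge of 0.12 e at the reactant end of the path and H7 with a charge of 0.20 e at the transition state.

What remains is the energy. For everything that follows, the level is ωB97M-V/def2-TZVP//B3LYP-D3(BJ)/def2-SVP in the gas phase and the energies are given in electronic energy, unless something else is named; a barrier is counted from the minimum at the reactant end of the path. Between ketene and cyclopropanone the calculation finds a reaction energy in electronic energy between the minima at the two ends of the path at ωB97M-V/def2-TZVP//B3LYP-D3(BJ)/def2-SVP in the gas phase that comes to 16.4 kcal/mol. The climb to the four-membered arrangement of reacting atoms comes out as a barrier of 68.2 kcal/mol in electronic energy above the minimum at the reactant end of the path at ωB97M-V/def2-TZVP//B3LYP-D3(BJ)/def2-SVP in the gas phase. The blind forecast of 62.0 kcal/mol for the barrier in electronic energy above the minimum at the reactant end of the path at ωB97M-V/def2-TZVP//B3LYP-D3(BJ)/def2-SVP in the gas phase lies 6.2 kcal/mol under the calculated value.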